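How high is the barrier when one aromatic ring turns past another about the single bond that joins them? The first drawing, `CN([C:4](=O)[c:6]1[c:8](-[c:3]2[cH:9]ccc[c:1]2[CH3:7])[c:2]2[cH:5]cccc2c(n1C)=O)Cc1cc(C(F)(F)F)cc(C(F)(F)F)c1`, case A, links a methylbenzene ring to an isoquinolone, and the second, `[CH3:20][c:11]1n(n[c:17]([c:16]1-[c:12]1[cH:18]cnc2[n:14]1[n:19]c(-c1ccccc1)c2C)[C:13](Nc1ccccc1)=[O:21])-c1ccccc1`, case B, links a pyrazole to a fused pyrazolopyrimidine. In each the step is the passage of two joined aromatic rings through one plane. In case A the bonded pair C3-C8 has C3 in the benzene ring and C8 in the pyridone part of the fused system. In case B the bonded pair C12-C16 has C12 in the pyrimidine part of the fused system and C16 in the separate pyrazole. Alike in both drawings are a methyl group and an amide flanking the bond that joins the rings. OrbMol v2 (a neural network potential) yielded both energies and geometries. The difference lies on the fused side: case A presents a ring-fusion carbon whose neighbouring ring carbon holds H5, and case B presents a ring-fusion nitrogen bonded to a bare ring nitrogen, N19. Further out, the amide nitrogen of case A bears a methyl group and a benzyl group whose ring holds a pair of trifluoromethyl groups. In case B the amide nitrogen and a pyrazole nitrogen each bear a phenyl group, and the pyrazole part of the fused system bears methyl and phenyl groups. The account now stays with the atoms around each axis.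

Of the four atoms beside the axis of case A, C1 bears a methyl group, C9 bears a hydrogen, C6 bears an acyl carbon and C2 belongs to a fused ring. At the top C1 of case A faces C2 and C9 faces C6. At the outset the twist of one ring against the other of case A is about 90°, at the top 17°, at the finish about 70°. At the outset C3-C8 of case A is 1.49 Å, at the top 1.51 Å, at the finish 1.49 Å. On the edge where C1 of case A faces C2, the closest contact at the top is H7···H5 at 1.95 Å; where C9 of case A passes C6, the nearest approach is H9···C4 at 2.21 Å. Counting starts at the starting form, with gas-phase electronic energy. The first rotation crosses a saddle point 39.4 kcal/mol above the start for case A. A single starting conformer stands behind each barrier. The end of case A lies 1.3 kcal/mol above the start, and the route holds a barrier of 38.1 kcal/mol for the way back of case A. The potential was fitted to ωB97M-V with def2-TZVPD.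

Of the four atoms beside the axis of case B, N14 belongs to a fused ring, C18 bears a hydrogen, C17 bears an acyl carbon and C11 bears a methyl group. In the flat form of case B N14 lines up with C11, and C18 with C17. The twist of one ring against the other of case B reads 4° at the top, against about 55° at the outset and about 60° at the finish. At the top C12-C16 of case B comes to 1.48 Å; it is 1.46 Å at the outset and 1.47 Å at the finish. C17-C13 of case B turns as well on the way. Where N14 of case B passes C11, N19···H20 closes to 2.32 Å at the top; where C18 of case B passes C17, the nearest approach is H18···O21 at 2.09 Å. The second rotation demands a climb of 12.4 kcal/mol to the saddle point for case B and carries a barrier of 10.7 kcal/mol for the way back of case B. Counted from the start, the final form of case B is 1.7 kcal/mol higher. A single way over the top was computed per molecule, and others may exist. Set side by side, the two paths give a single figure. Case B passes over a barrier 27.0 kcal/mol lower than that of case A. One remark completes the comparison. These are different molecules, so a gap in barrier need not come from the axis alone.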